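What does the step `[H]/N=[CH:9]\[CH2:8][C:3](C)(N)[NH2:6]>>C[C:3](N)=[CH2:8].[H]/N=[CH:9]\[NH2:6]` do to its bonds, and what barrier does the calculation give for it? In the reactant `[H]/N=[CH:9]\[CH2:8][C:3](C)(N)[NH2:6]`, C3 carries four single bonds: to a methyl group, to an amino group, to the amino nitrogen N6 and to the methylene carbon C8. Next to C8 stands C9, a carbon with one hydrogen and a double bond to an imine nitrogen. This step is classed by the bonds that change in it: a carbon-nitrogen bond forms, a carbon-carbon bond breaks, a carbon-nitrogen bond breaks and a carbon-carbon single bond becomes a double bond; the other members are steps that start from one molecule, taken from two public data sets and computed anew, that share this pattern. For the class it counts which bonds change and which of them share an atom, nothing else in the molecule; no member has more than 10 non-hydrogen atoms. The four reacting atoms lie along one chain of the reactant, N6, C3, C8, C9, and N6 and C9 stand at its two ends. N6-C9 forms between those ends. C8-C9 breaks, and C3-N6 breaks. At the saddle point the reacting atoms C3, C8, C9 and N6 form a ring of four atoms. The step ends in two separate molecules. In `[CH2:8]=[C:3](C)N`, C3-C8 rises to a double bond, and C3 bears this double bond, the methyl group and the amino group, while C8 is now a terminal methylene carbon. In `[H]/N=[CH:9]\[NH2:6]`, C9 bears N6 as a new amino group, the imine nitrogen and its one hydrogen. The two barriers are taken from the minimum at the reactant end of the path; one level serves throughout, B3LYP-D3(BJ)/def2-SVP in the gas phase, for geometries and harmonic frequencies too; in this class one molecule passes through the saddle point. A barrier with zero-point energy is the electronic barrier plus the change in the energy that vibrations retain at absolute zero. This step's barrier is 60.6 kcal/mol in electronic energy and 58.5 kcal/mol with zero-point energy: a correction of -2.1 kcal/mol. Counted over 387 of the class's steps, the correction has a median of -2.6 kcal/mol; the middle four fifths reach from -3.4 kcal/mol to -1.6 kcal/mol; the step told here lies inside that range. The rule to carry over: electronic barrier less 2.6 kcal/mol gives the barrier with zero-point energy, within 1.0 kcal/mol for at least four in five counted steps. Here: 60.6 kcal/mol less 2.6 kcal/mol leaves 58.0 kcal/mol, against 58.5 kcal/mol computed: 0.5 kcal/mol apart, inside the margin.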